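What sits on the reacting atoms? In `O=[N+]([O-])c1ccc([N:8]=[N+:4]=[N-:3])cc1.C[C:2]#[C:1]c1ccoc1>>C[c:2]1[n:8](-c2ccc([N+](=O)[O-])cc2)[n:4][n:3][c:1]1-c1ccoc1`, N8 of the azide carries a benzene ring with a nitro group at the opposite ring position, and N3 is the terminal nitrogen. On the alkyne, C2 carries a methyl group and C1 carries a furan ring, bonded through a ring carbon. As drawn, from left to right, this step is a 1,3-dipolar cycloaddition of an azide to an alkyne. Two bonds form, N8-C2 and N3-C1. The product holds a five-membered ring of three nitrogens and two carbons, with the methyl group on the carbon next to N8 and the furan ring on the carbon next to N3.

The drawing gives no energy. How high is the barrier, and how far does that number differ from level to level? A sceptic first asks which structures any number rests on. At the saddle point the reacting atoms form a ring of five atoms, and that structure and the minima on both sides were optimised at B3LYP-D3(BJ)/def2-SVP. Every other level named below is a single point on those structures.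

Before any number, the terms: the setting, unless another is named: electronic energy, B3LYP-D3(BJ)/def2-SVP, the gas phase, with a barrier measured from the separated molecules. What does the level of the geometry give for the climb? The calculation arrives at a 15.1 kcal/mol barrier in electronic energy above the separated molecules at B3LYP-D3(BJ)/def2-SVP in the gas phase. For the two ends of the path, there is a reaction energy of -67.5 kcal/mol in electronic energy between the separate, relaxed molecules of the two sides at B3LYP-D3(BJ)/def2-SVP in the gas phase.

What becomes of these numbers under another name? On the same structures the next single point returns a 19.7 kcal/mol barrier in electronic energy above the separated molecules at M06-2X/6-31G(d)//B3LYP-D3(BJ)/def2-SVP in the gas phase. The two ends of the path come to a reaction energy of -73.0 kcal/mol in electronic energy between the separate, relaxed molecules of the two sides at M06-2X/6-31G(d)//B3LYP-D3(BJ)/def2-SVP in the gas phase. How large is the shift, and in which direction? From B3LYP-D3(BJ)/def2-SVP to M06-2X/6-31G(d)//B3LYP-D3(BJ)/def2-SVP the barrier, counted from the separated molecules, rises by 4.6 kcal/mol; both barriers are in electronic energy in the gas phase.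

One more single point remains to be asked. On the saddle point it yields a 23.4 kcal/mol barrier in electronic energy above the separated molecules at ωB97X-D/def2-TZVP//B3LYP-D3(BJ)/def2-SVP in the gas phase. For the ends of the path, the entry is a reaction energy of -67.6 kcal/mol in electronic energy between the separate, relaxed molecules of the two sides at ωB97X-D/def2-TZVP//B3LYP-D3(BJ)/def2-SVP in the gas phase. And the shift this time? From B3LYP-D3(BJ)/def2-SVP to ωB97X-D/def2-TZVP//B3LYP-D3(BJ)/def2-SVP the barrier, counted from the separated molecules, rises by 8.3 kcal/mol; both barriers are in electronic energy in the gas phase.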